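I start with what the forecaster could see: the structures, the bonds that change, the level and the medium. It could see no number of the calculation. I take the same view and read the drawing.

The step as drawn is `Clc1cccc([C@H:7]([CH:4]=[CH2:1])[S:5][C:9]#[N:8])c1>>Clc1cccc(/[CH:7]=[CH:4]/[CH2:1][N:8]=[C:9]=[S:5])c1`.

As drawn, from left to right, this step is a [3,3]-sigmatropic rearrangement of an allylic cyanate or thiocyanate to an isocyanate or isothiocyanate.

What do I see? C7 carries the aryl ring with its meta chlorine. C7 also carries S5 and the alkene carbon C4. C1 is the terminal methylene end of that alkene. S5 is joined to C9, and C9 is triple-bonded to N8. Counting from S5 through C9 and N8 to C1, then C4 and C7, gives six atoms. S5-C7 breaks. N8-C1 forms. C4-C1 drops to a single bond, and C7-C4 rises to a double bond. C9-S5 rises to a double bond as well. The triple bond N8-C9 becomes a double bond. That much is fixed by the drawing.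

Now the forecaster's reasoning, in short. It expected the new C7-C4 double bond to be conjugated with the arene, and it reasoned that this would stabilize both the product and the transition state. The forecaster reasoned that C7 would take on some cationic or radical-like character, and that the ring could delocalize it. It expected weak, polar heteroatom bonds and the aryl group to bring the barrier down. The forecaster put a figure on that barrier. It pictured a transition state with S5-C7 stretched beyond its normal length. It guessed a length for that bond and another for N8-C1. The forecaster concluded that the transition state would be central.

I take the climb now. The level is PBE0-D3(BJ)/def2-TZVP//B3LYP-D3(BJ)/def2-SVP in the gas phase, the energies are given in electronic energy and a barrier is counted from the reactant at its lowest located minimum, unless something else is named. The step costs a 16.8 kcal/mol barrier above the reactant at its lowest located minimum, in electronic energy at PBE0-D3(BJ)/def2-TZVP//B3LYP-D3(BJ)/def2-SVP in the gas phase. The blind forecast of 24.0 kcal/mol for the barrier in electronic energy above the reactant at its lowest located minimum at PBE0-D3(BJ)/def2-TZVP//B3LYP-D3(BJ)/def2-SVP in the gas phase turned out 7.2 kcal/mol too high.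

I commit to that height and look at the two ends of the path. Next comes a reaction energy of -13.7 kcal/mol between the reactant and the product, each at its lowest located minimum, in electronic energy at PBE0-D3(BJ)/def2-TZVP//B3LYP-D3(BJ)/def2-SVP in the gas phase.

The forming bond is my next question. It ends as N8-C1 measuring 1.43 Å at the product end of the path. The optimised structure has N8-C1 measuring 2.24 Å at the transition state. The forecast of 2.10 Å for N8-C1 turned out 0.14 Å too short, which counts as a hit.

On to the breaking bond. It begins as S5-C7 measuring 1.90 Å at the reactant end of the path. The saddle geometry has S5-C7 measuring 2.67 Å at the transition state. The forecast of 2.50 Å for S5-C7 turned out 0.17 Å too short.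

Lengths are settled. How far has each bond come? By bond order is meant the Wiberg bond order in the IAO basis, by charge the IAO charge, at B3LYP-D3(BJ)/def2-SVP. The computed structure carries a bond order of 0.24 for N8-C1 at the transition state and a bond order of 0.28 for S5-C7. Around the ring I also find a bond order of 1.50 for C9-S5, a bond order of 1.42 for C7-C4 and a bond order of 1.50 for C4-C1. N8-C1 has covered 24% of the way to its product bond order. S5-C7 has covered 69% of the way to its product bond order. Setting the two side by side, S5-C7 is further along than N8-C1 at the transition state. The two forming and breaking bonds have made 47% of their change in bond order on average at the transition state. The blind forecast that the transition state would be central holds: the transition state is central. With the geometries unchanged, a better level, ωB97M-V/def2-TZVP, gives this step a barrier of 22.7 kcal/mol and a reaction energy of -7.9 kcal/mol.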